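How does the group on this ring get from being held through its nitrogen to being held through its carbon?

Let us begin with the bonds that have to be made and broken in `c1cc(-c2ncco2)c[c:9]([N+:1]#[C-:5])c1>>c1cc(-c2ncco2)c[c:9]([C:5]#[N:1])c1`: C9-C5 forms and C9-N1 breaks. That is the whole list of changes. Now read the drawing slowly. On the left, C9 is a ring carbon bonded to N1, and N1 is triple-bonded to C5, with a formal plus charge on N1 and a formal minus charge on C5. On the right, C9 is bonded to C5, and C5 is triple-bonded to N1, and neither of these atoms bears a formal charge. The same two atoms are joined to each other on both sides; what differs is which of them is bonded to the ring.

The six-membered carbon ring also carries a five-membered ring with one nitrogen and one oxygen in it. One ring carbon stands between the two substituents. That five-membered ring is drawn the same on both sides, and none of its bonds is on our list.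

The step drawn here, read from left to right, is a rearrangement of an isocyanide to a nitrile.

Four questions stay open about C9-C5 and C9-N1. How high does the energy go between the two ends of the path? Where along the path does the transition state lie? Do the two bonds change together or one after the other? And how do the two ends stand relative to each other? The drawing answers none of these, so we turn to the calculation.

A word on conventions before any number appears. Throughout, energies are given in electronic energy at B3LYP-D3(BJ)/def2-SVP in the gas phase, unless something else is named, and a barrier is counted from the minimum at the reactant end of the path. Also, bond orders are Wiberg bond orders in the IAO basis and charges are IAO charges.

Now we walk along the path from the reactant end. At each stop, keep your eye on the atom C9 and its two partners, C5 and N1: one distance and one bond order for each.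

At 24% of the stretch of the path in which the bonds change the electronic energy at B3LYP-D3(BJ)/def2-SVP in the gas phase is 30.5 kcal/mol above the minimum at the reactant end of the path, with C9-C5 at 2.05 Å (bond order 0.18), C9-N1 at 1.48 Å (0.87).

Where, then, does the transition state lie?

The transition state comes at 63% of the stretch of the path in which the bonds change.

And what do the two bonds look like at that stop?

At 63% of the stretch of the path in which the bonds change the electronic energy at B3LYP-D3(BJ)/def2-SVP in the gas phase is 42.2 kcal/mol above the minimum at the reactant end of the path, with C9-C5 at 1.64 Å (bond order 0.68), C9-N1 at 1.78 Å (0.45).

Judged by how far the bond changes have come, the transition state is late.

The height of that summit is the number to hold on to. The calculation gives a barrier of 42.2 kcal/mol in electronic energy above the minimum at the reactant end of the path at B3LYP-D3(BJ)/def2-SVP in the gas phase. Right beside it stands a barrier of 37.2 kcal/mol in electronic energy above the minimum at the reactant end of the path at ωB97M-V/def2-TZVP//B3LYP-D3(BJ)/def2-SVP in the gas phase.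

Now to your bonds again. Do they change together or one after the other? The place to read is where each of them reaches the middle of its change.

C9-C5 is half changed at 54% of the stretch of the path in which the bonds change, and C9-N1 is half changed at 57% of that stretch.

The path runs in one stage.

Then go beyond the summit and look at the same pair of distances around C9 once more, along with the two bond orders.

At 98% of the stretch of the path in which the bonds change the electronic energy at B3LYP-D3(BJ)/def2-SVP in the gas phase is 22.2 kcal/mol above the minimum at the reactant end of the path, with C9-C5 at 1.49 Å (bond order 0.99), C9-N1 at 2.20 Å (0.06).

Note that the point at 98% of that stretch is not the path's end: its energy stands 41.4 kcal/mol above the minimum at the product end of the path. The calculation puts the step at a reaction energy of -19.2 kcal/mol in electronic energy between the minima at the two ends of the path at B3LYP-D3(BJ)/def2-SVP in the gas phase.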